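I begin with what the forecaster could see. It could see the structures, the bonds that change, the level, the medium and the question asked. It could see no number of the calculation. I sit down in the same place and read the step as drawn: `CC(C)O[C:2](=[O:8])[CH:10]=[C:4]=[O:6].CC(C)[CH:7]=[O:5]>>CC(C)O[C:2]1=[CH:10][C:4](=[O:6])[O:5][C@H:7](C(C)C)[O:8]1`. The step drawn here, read from left to right, is a [4+2] cycloaddition of an alpha-oxoketene with a carbonyl compound to a 1,3-dioxin-4-one. Partner A is `CC(C)O[C:2](=[O:8])[CH:10]=[C:4]=[O:6]`, which bears C2, C4, O6, O8 and C10, and partner B is `CC(C)[CH:7]=[O:5]`, which bears O5 and C7.

I read the labels one at a time. C2 is the ester carbon. It carries O8 by a double bond, and it carries the isopropoxy group. C10 is the carbon between C2 and C4, with one hydrogen on it. C4 is the ketene carbon, double-bonded to C10 and to O6. C7 is the aldehyde carbon of partner B, with O5 on it and an isopropyl group beside it. Two bonds form: O8-C7 and C4-O5. Now I check the drawn product. C2-C10 rises to a double bond. O8-C2 drops to a single bond. C10-C4 drops to a single bond. C7-O5 drops to a single bond. The product is a six-membered ring. That is my map.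

Now the forecaster's reasoning from that map. The forecaster reasoned that the central carbon of a ketene would be strongly electrophilic. It expected the isopropoxy ester group to make the conjugated system even poorer in electrons. It reasoned that O5 should attack C4 first. It therefore expected C4-O5 to be well advanced and fairly short at the transition state. The forecaster thought O8 would be a weak nucleophile and C7 only a moderate electrophile. It expected O8-C7 to lag and to stay long. The forecaster expected the isopropyl group on C7 to raise the barrier only slightly. It argued that a pseudopericyclic character should keep the barrier in check against the cost of bringing two molecules together. It guessed a figure for the barrier and a distance for each new bond. It reasoned that averaging one advanced bond with one barely begun should give a midpoint. It assumed that the heavy-atom framework would stand roughly midway toward the ring. The forecaster concluded that the transition state would be central.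

I write those guesses down and go to the calculation, one item at a time. The height of the climb comes first. Unless something else is named, an energy here is a free energy (low modes after Grimme, 1 M) at ωB97M-V/def2-TZVP on geometries from B3LYP-D3(BJ)/def2-SVP in the gas phase, and a barrier is counted from the complex of the two partners. The calculation gives a 12.0 kcal/mol barrier in free energy (low modes after Grimme, 1 M) above the complex of the two partners at ωB97M-V/def2-TZVP//B3LYP-D3(BJ)/def2-SVP in the gas phase. The blind forecast of 22.0 kcal/mol for the barrier in free energy (low modes after Grimme, 1 M) above the complex of the two partners at ωB97M-V/def2-TZVP//B3LYP-D3(BJ)/def2-SVP in the gas phase came out 10.0 kcal/mol too high. I want the balance of the step as well. Next comes a -8.2 kcal/mol reaction energy in free energy (low modes after Grimme, 1 M) between the minima at the two ends of the path at ωB97M-V/def2-TZVP//B3LYP-D3(BJ)/def2-SVP in the gas phase.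

Now the two forming bonds at the transition state, one at a time. The optimised structure has O8-C7 measuring 2.18 Å at the transition state. The forecast of 2.35 Å for O8-C7 came out 0.17 Å too long. For scale, I set beside it O8-C7 measuring 1.44 Å at the product end of the path. The other new bond comes next, and the same structure has C4-O5 measuring 1.91 Å at the transition state. The forecast of 1.85 Å for C4-O5 came out 0.06 Å too short, which counts as a hit. Its scale is C4-O5 measuring 1.40 Å at the product end of the path.

Distances are settled. I turn to how far the bonds have come. Charges are IAO charges and bond orders are Wiberg bond orders in the IAO basis, at B3LYP-D3(BJ)/def2-SVP. In the computed structure I find O8-C7 with a bond order of 0.17 at the transition state and C4-O5 with a bond order of 0.32. The framework of partner A and the aldehyde bond go on the same page: C2-C10 with a bond order of 1.17, C10-C4 with a bond order of 1.46 and C7-O5 with a bond order of 1.65. How much charge moves between the partners? Partner A has taken up 0.13 e of charge at the transition state, and partner B has given up 0.13 e of charge at the transition state. Now the progress of each new bond. O8-C7 stands at 18% of its change in bond order at the transition state, and C4-O5 stands at 34% of its change in bond order. The two forming bonds have made 26% of their change in bond order on average. The pair comes with a synchronicity of 0.70 at the transition state. The blind forecast that the transition state would be central does not hold: the transition state is early.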